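The bonds that have to be made and broken can be read from the labels of `O=[c:5]1[o:7][c:3](-c2ccc(Oc3ccccc3)s2)[n:6][s:4]1>>O=[C:5]=[O:7].c1ccc(Oc2ccc([C:3]#[N+:6][S-:4])s2)cc1`. As drawn, from left to right, this step is a loss of carbon dioxide from a 1,3,4-oxathiazol-2-one to a nitrile sulfide. The reactant, `O=[c:5]1[o:7][c:3](-c2ccc(Oc3ccccc3)s2)[n:6][s:4]1`, is a neutral molecule built on a five-membered ring whose atoms run C5, O7, C3, N6, S4 and back to C5. C5 is a carbonyl carbon: outside the ring it bears a doubly bonded oxygen, and inside the ring it is singly bonded to O7 and to S4. C3 is doubly bonded to N6 and singly bonded to O7, and its third partner is a thiophene ring, attached through a carbon next to the thiophene sulfur. The other carbon next to that sulfur bears a phenoxy group, whose oxygen links the thiophene to a phenyl ring. Two bonds break: C3-O7 and S4-C5. No pair of atoms unconnected in the reactant is joined on the product side. The new multiple bonds lie between atoms already bonded to each other: C5-O7 rises to a double bond, and C3-N6 rises to a triple bond. One product, `O=[C:5]=[O:7]`, has C5 doubly bonded to O7 and to the former carbonyl oxygen. In the other product, `[S-:4][N+:6]#[C:3]c1ccc(Oc2ccccc2)s1`, C3 has two partners, the thiophene carbon and N6. N6 carries a formal positive charge, and S4, with N6 as its sole partner, carries a formal negative charge. Reaction energies are differences between the separate, relaxed molecules of the two sides; the geometries come from B3LYP-D3(BJ)/def2-SVP and stay the same at both levels; the energies are electronic, in the gas phase. For this step the calculation gives a reaction energy of 13.6 kcal/mol at B3LYP-D3(BJ)/def2-SVP and of 11.2 kcal/mol at B3LYP-D3(BJ)/def2-TZVP: the reaction energy shifts by -2.4 kcal/mol. For this class (261 counted steps), shifts run from -3.2 kcal/mol to -2.2 kcal/mol in eight cases of ten, with a median of -2.9 kcal/mol; this step is among those counted and lies inside that span. With a further step of this class in hand, take 2.9 kcal/mol off its reaction energy at B3LYP-D3(BJ)/def2-SVP to estimate the one at B3LYP-D3(BJ)/def2-TZVP, usually to within 0.7 kcal/mol, that span's farthest reach from its median; what the margin covers is the shift's spread among the counted steps, not the error of either level. Worked on this step, 13.6 kcal/mol less 2.9 kcal/mol makes 10.7 kcal/mol; at B3LYP-D3(BJ)/def2-TZVP the calculation gives 11.2 kcal/mol, a gap of 0.5 kcal/mol, inside the margin.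

How often such an estimate holds was counted on some computed cases of the class; for further cases it may hold less often.

This step's reaction energy is better taken from ωB97M-V/def2-TZVP, which on the same geometries gives +22.1 kcal/mol.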